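`CC[N+:2](=[CH2:6])[O-:1].CCC[C:4]#[N:8]>>CCC[C:4]1=[N:8][CH2:6][N:2](CC)[O:1]1`

`CC[N+:2](=[CH2:6])[O-:1].c1coc([C:4]#[N:8])n1>>CC[N:2]1[CH2:6][N:8]=[C:4](c2ncco2)[O:1]1`

The pair shown is made of two reactions of a single class: each time, from left to right as drawn, a 1,3-dipolar cycloaddition of a nitrone to a cyano group.

The left-hand side of both reactions holds the same nitrone, in which the methylene end C6 is doubly bonded to N2, N2 carries an ethyl group and a positive formal charge, and O1 carries a negative formal charge. Its partner on that side is a molecule with a cyano group, C4 triple-bonded to N8. The right-hand side of each reaction is one neutral molecule built round a five-membered ring of O1, N2, C6, N8 and C4. Two new bonds close this ring: C6-N8 and O1-C4. C6-N2 drops to a single bond, N8-C4 is a double bond on the right-hand side, and the formal charges on N2 and O1 are gone. The one group that is changed is the substituent on C4: a propyl chain in the propyl member, and in the oxazol-2-yl member a five-membered ring joined through the carbon between its oxygen and its nitrogen. On both sides this group is bonded directly to C4, an atom whose bonds change: on the left it stands on the cyano carbon, on the right on the ring carbon that holds O1 and N8.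

Reaction energies are ranked with their signs, the more negative being the lower, and not ranked at 1.0 kcal/mol or less apart; the same structures, those optimised in the gas phase, are used in both media; the four reaction energies are electronic energies, computed at B3LYP-D3(BJ)/def2-SVP; either member's reaction energy is a difference between the separate, relaxed molecules of the two sides: right-hand side less left-hand side. In the gas phase the reaction energy of the propyl member is -25.9 kcal/mol and that of the oxazol-2-yl member -29.1 kcal/mol: a difference of 3.2 kcal/mol, and the oxazol-2-yl member lies lower. The propyl member has a reaction energy of -19.2 kcal/mol in a conductor-like polarizable continuum model of acetonitrile, the oxazol-2-yl member one of -25.4 kcal/mol, so that the oxazol-2-yl member lies 6.2 kcal/mol lower. The oxazol-2-yl member's reaction energy less the propyl member's equals the energy of an exchange on paper, in which the oxazol-2-yl member's reaction runs forwards and the propyl member's backwards. On going from the gas phase to the conductor-like model of acetonitrile the reaction energy of the propyl member shifts by +6.7 kcal/mol, the one of the oxazol-2-yl member by +3.7 kcal/mol: the difference goes from -3.2 kcal/mol to -6.2 kcal/mol, a change of 3.0 kcal/mol. For this class the count runs over 48 pairs, which draw on 43 reactions: one reaction energy shifts by 5.1 kcal/mol and a pair's difference by 0.7 kcal/mol (median sizes); in eight pairs out of ten the difference changes by 2.6 kcal/mol at most; of 27 pairs with a lower member in the gas phase, that member is still the lower in the conductor-like model of acetonitrile in 25, the other one in 2, and the call is too close in none; this pair is one of the pairs counted for the class. In the case of one more pair from this class, the difference in the gas phase serves as the estimate in the conductor-like model of acetonitrile, to within 2.6 kcal/mol eight times out of ten; the lower member stays the lower in 25 of 27 pairs that can be ranked; single reaction energies are shifted at least twice as much, 5.1 kcal/mol against 0.7 kcal/mol in the median; the 2.6 kcal/mol reflects how the differences scatter, not how accurate the continuum model is. In this pair the difference changes by 3.0 kcal/mol, outside the rule's 2.6 kcal/mol; in the gas phase as in the conductor-like model of acetonitrile, the lower reaction energy belongs to the oxazol-2-yl member.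

How often such an estimate holds was counted on some computed cases of the class; for further cases it may hold less often.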